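The question is how the step `COC[C:4]#[N+:8][S-:6].CS[CH:2]=[CH2:3]>>COC[C:4]1=[N:8][S:6][C@H:2](SC)[CH2:3]1` runs and how high its barrier is.

On the left, C4 carries a methoxymethyl group and a triple bond to N8, and N8 carries S6, with a formal positive charge on N8 and a formal negative charge on S6. In the other molecule, C2 carries a methylthio group and a double bond to C3, and C3 is an unsubstituted methylene end. The step drawn here, read from left to right, is a 1,3-dipolar cycloaddition of a nitrile sulfide to an alkene. Partner A is `COC[C:4]#[N+:8][S-:6]`, which bears C4, S6 and N8, and partner B is `[CH2:3]=[CH:2]SC`, which bears C2 and C3.

Two bonds form, C4-C3 and S6-C2. C3-C2 drops to a single bond and C4-N8 drops to a double bond. The ring of the drawn product has five members.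

The forecaster reasoned that the methylthio group on C2 made the alkene electron rich and put the largest lobe of its highest occupied orbital on C3. The forecaster judged C4 the more electrophilic end of the dipole and S6 soft and diffuse. The forecaster assumed that bonds to sulfur started long and formed late. The forecaster therefore expected C4-C3 to be further along than S6-C2 at the transition state. The forecaster expected S6-C2 to stand clearly less advanced against its final length, and it guessed a distance for each forming bond. The forecaster reasoned that the step would be reasonably facile electronically and that bringing two molecules together would add a cost in entropy on top.

Now the saddle point. The charges are IAO charges and the bond orders are of Wiberg's kind, in the IAO basis, at B3LYP-D3(BJ)/def2-SVP. The optimised structure, with a single imaginary frequency of 309i cm-1, has lengths of 2.15 Å for C4-C3 and 3.09 Å for S6-C2 at the transition state. For the carbon-carbon distance, the forecast of 2.20 Å for C4-C3 is 0.05 Å longer than the calculated value and counts as a hit. The forecast of 2.55 Å for S6-C2 is 0.54 Å shorter than the calculated value. In the finished ring the pair stands at C4-C3 measuring 1.52 Å at the product end of the path and S6-C2 measuring 1.86 Å.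

How far have the bonds come? In bond order, the bond order of C4-C3 at the transition state, 0.31, is larger than that of S6-C2, 0.17. The old multiple bonds stand at a bond order of 2.19 for C4-N8 at the transition state and a bond order of 1.61 for C3-C2. C4-C3 has covered 31% of the way to its product bond order, and S6-C2 has covered 18% of the way to its product bond order. On average the two forming bonds stand at 25% of their change in bond order, and this is an early transition state. As for the sequence, along the path C4-C3 changes before S6-C2, and along the path the bonds change in one stage. The blind forecast that C4-C3 would be further along than S6-C2 at the transition state has the numbers leaning in its favour: they put C4-C3 ahead, though not by enough on every measure for a firm call.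

Which partner gives electrons? Partner B has given up 0.08 e of charge at the transition state, and partner A has taken up 0.08 e of charge at the transition state. On the frontier orbitals, the gap from the HOMO of partner A to the LUMO of partner B at B3LYP-D3(BJ)/def2-SVP, 6.0 eV, is larger than the gap from the HOMO of partner B to the LUMO of partner A at B3LYP-D3(BJ)/def2-SVP, 5.0 eV.

What does the step cost? Unless something else is named, an energy here is a free energy (harmonic, 1 M) at B3LYP-D3(BJ)/def2-TZVP on geometries from B3LYP-D3(BJ)/def2-SVP in the gas phase, and a barrier is counted from the separated molecules. To bend the partners into shape, the electronic distortion energy of partner B at B3LYP-D3(BJ)/def2-SVP in the gas phase, 3.2 kcal/mol, is smaller than that of partner A, 12.7 kcal/mol. Against that stands an electronic interaction energy of -18.6 kcal/mol between the two distorted partners at the transition state at B3LYP-D3(BJ)/def2-SVP in the gas phase. The climb comes out as a barrier in free energy (harmonic, 1 M) above the separated molecules at B3LYP-D3(BJ)/def2-TZVP//B3LYP-D3(BJ)/def2-SVP in the gas phase that comes to 13.7 kcal/mol. The blind forecast of 22.0 kcal/mol for the barrier in free energy (harmonic, 1 M) above the separated molecules at B3LYP-D3(BJ)/def2-TZVP//B3LYP-D3(BJ)/def2-SVP in the gas phase lies 8.3 kcal/mol over the calculated value. For the whole step, the calculation arrives at a reaction energy in free energy (harmonic, 1 M) between the separate, relaxed molecules of the two sides at B3LYP-D3(BJ)/def2-TZVP//B3LYP-D3(BJ)/def2-SVP in the gas phase that comes to -28.2 kcal/mol. For steps of this kind the more reliable ωB97M-V/def2-TZVP puts the reaction energy about 11 kcal/mol lower than B3LYP-D3(BJ)/def2-TZVP does, which would make it about -39 kcal/mol in free energy for this step.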